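Take nothing on trust and begin with what is drawn: `C12CC[C@H]3[C@](C=1[C@@H]1C[C@H](C2)[C:6](C1=O)=[CH2:9])(CCC[C@]3(C)CO)C.C1[CH:3]CCCC1>>C1[CH:3]([CH2:9][C:6]2C(=O)[C@@H]3C4=C(CC[C@@H]5[C@@](CCC[C@@]45C)(C)CO)C[C@H]2C3)CCCC1`. C9 is a terminal methylene carbon with two hydrogens, and its double bond runs to C6. C6 carries the carbonyl carbon of the ketone on one side and a ring carbon bearing one hydrogen on the other. C3 is the radical carbon of the cyclohexyl ring, with one hydrogen and two ring methylene neighbours.

The drawing shows an attack of a carbon radical on the methylene end of an alkene that bears a carbonyl group.

What has to change? C9-C3 forms, and C9-C6 turns into a single bond. The product as drawn carries its radical centre on C6, right beside the carbonyl carbon. None of this says anything about energy, and a sceptic has to ask for each quantity in turn. How long is the new bond at the transition state? How much has the double bond stretched there? How high is the barrier, and where does the step finish?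

The forming bond comes first, with C9-C3 at 2.41 Å at the saddle and a C9-C3 distance of 1.55 Å at the path's product end. Three pictures, set side by side, describe the other bond: a C9-C6 distance of 1.32 Å at the start of the path, a C9-C6 distance of 1.34 Å in the transition state and a C9-C6 distance of 1.48 Å at the path's product end.

Now the energies, whose terms must be clear beforehand: values are gas-phase electronic energy, measured from the complex of both partners. OrbMol v2 (a neural network potential) yielded both energies and geometries. For the climb, the computation yields a barrier of 2.6 kcal/mol. The step as a whole has a reaction energy that comes to -33.5 kcal/mol from start to end of the path. The start is one located arrangement of the partners, in one conformer, which need not be the lowest. The potential mimics ωB97M-V with def2-TZVPD.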